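Which bonds are made and which are broken in `COc1ccccc1[C@:1]1(C)[CH2:6][C:9](=O)[O:4]1>>COc1ccccc1[C:1](C)=[CH2:6].O=[C:9]=[O:4]`, and how high is the barrier of this step?

The step drawn here, read from left to right, is a loss of carbon dioxide from a beta-lactone ([2+2] cycloreversion to an alkene).

C6-C9 and C1-O4 are the two bonds that break. C6-C1 rises to a double bond, and O4-C9 rises to a double bond. Both of these atom pairs are already bonded in the reactant, so the step joins no two atoms that were apart. The two bonds that break share no atom: C6-C9 joins the methylene carbon to the carbonyl carbon, and C1-O4 joins the quaternary carbon to the ring oxygen.

The reactant holds a four-membered ring in which C1 is bonded to C6, C6 to C9, C9 to O4, and O4 to C1. C9 is the carbonyl carbon of the lactone; it carries an exocyclic oxygen by a double bond and O4 by a single bond. C6 carries two hydrogens and has no other substituent. C1 is the one stereocentre as drawn, and beyond its two ring bonds it carries a methyl group and an aryl ring. That aryl ring has a methoxy group on the carbon next to the one bonded to C1.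

New on the right is a terminal alkene, with a double bond between C1 and C6: C1 now bears the methyl and aryl groups, and C6 is a methylene end. Also new is a separate carbon dioxide molecule, in which C9 bears O4 and the former carbonyl oxygen by two double bonds.

Counted from the reactant at its lowest located minimum; in this class one molecule passes through the saddle point; all at B3LYP-D3(BJ)/def2-SVP in the gas phase, the geometries and harmonic frequencies too.

Added here is the change in zero-point energy, the energy that a molecule's vibrations keep even at absolute zero.

In electronic energy 30.1 kcal/mol, with zero-point energy 28.1 kcal/mol: this reaction's correction comes to -2.0 kcal/mol.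

Over 170 counted reactions of the class: a median of -2.4 kcal/mol, -2.8 kcal/mol to -2.0 kcal/mol for four in five.

A margin of 0.4 kcal/mol around the electronic barrier less 2.4 kcal/mol took in at least four in five of these reactions: keep it for a further reaction.

For this reaction the median correction gives 27.7 kcal/mol, the computed barrier 28.1 kcal/mol: a gap of 0.4 kcal/mol, inside the margin. On the same geometries the more reliable ωB97M-V/def2-TZVP gives this step an electronic barrier of 37.2 kcal/mol.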